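`N#CC/[CH:3]=[CH:2]/[CH2:8][B:6](Cl)Cl`

What happens to this boron shift when the group on C3 is cyanomethyl in one molecule and trifluoromethoxy in the other?

Start with the bonds that have to be made and broken: B6-C3 forms and B6-C8 breaks, in the same step. Here is the cyanomethyl reaction as drawn: `N#CC/[CH:3]=[CH:2]/[CH2:8][B:6](Cl)Cl>>N#CC[C@H:3]([CH:2]=[CH2:8])[B:6](Cl)Cl`. The other starting material, with the same labels, is `FC(F)(F)O/[CH:3]=[CH:2]/[CH2:8][B:6](Cl)Cl`, and it ends as `[CH2:8]=[CH:2][C@H:3](OC(F)(F)F)[B:6](Cl)Cl`. Read either drawing from the boron end. B6 carries two chlorines and sits on the methylene carbon C8, C8 is joined to C2, and C2 is double-bonded to C3. As boron passes from C8 to C3, C2-C3 drops to a single bond and C8-C2 rises to a double bond. In the product, C3 holds boron, its hydrogen, the varied group and C2, while C8 is a methylene end.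

Now look at where the change sits. The varied group stands on C3, an atom that gains a bond in this step. In the cyanomethyl member, a methylene carbon stands between C3 and the cyano group. In the trifluoromethoxy member, an oxygen is attached directly to C3. That leaves three questions open. How high is the barrier in each member? What happens at the carbon that carries the group? And what happens at C8, the carbon that boron is leaving?

Take the energies to begin with. Unless something else is named, barriers are counted from the reactant at its lowest located minimum and given in electronic energy, in the gas phase, at ωB97M-V/def2-TZVP//B3LYP-D3(BJ)/def2-SVP. In the calculation, from the cyanomethyl member to the trifluoromethoxy member the barrier in electronic energy above the reactant at its lowest located minimum at ωB97M-V/def2-TZVP//B3LYP-D3(BJ)/def2-SVP in the gas phase goes up by 3.3 kcal/mol, from 22.5 kcal/mol to 25.8 kcal/mol.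

Then come the two transition states, and for these we need one definition. Bond orders are Wiberg bond orders in the IAO basis, at B3LYP-D3(BJ)/def2-SVP. Begin at C3, where the group sits, and compare the optimised saddle points: the two members are about the same in the B6-C3 distance, the mean share of their change in bond order that the two forming and breaking bonds have made and the synchronicity, all at the transition state. Next comes the bond to C8, the one being given up. B6-C8 at the transition state of the cyanomethyl member, 1.80 Å, is shorter than that bond at the transition state of the trifluoromethoxy member, 1.86 Å.

How do the forming and breaking bonds stand within each member? Take the cyanomethyl member. B6-C3 at the transition state of the cyanomethyl member, 1.79 Å, and B6-C8, 1.80 Å, are about the same, and at the transition state of the cyanomethyl member, B6-C3 is further along than B6-C8. Turn then to the trifluoromethoxy member. B6-C8 at the transition state of the trifluoromethoxy member, 1.86 Å, is longer than B6-C3, 1.77 Å, and at the transition state of the trifluoromethoxy member, B6-C8 is less advanced than B6-C3.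

Where does each saddle point lie along its path? In the calculation, the transition state is central in both members.

Where does the step end? Computed for the two ends of the path, the reaction energy in electronic energy between the reactant and the product, each at its lowest located minimum at ωB97M-V/def2-TZVP//B3LYP-D3(BJ)/def2-SVP in the gas phase for the trifluoromethoxy member, 3.8 kcal/mol, is higher than that for the cyanomethyl member, 2.2 kcal/mol.

One more comparison remains, from the method used for the geometries. The barrier in electronic energy above the reactant at its lowest located minimum at B3LYP-D3(BJ)/def2-SVP in the gas phase for the cyanomethyl member, 24.7 kcal/mol, is lower than that for the trifluoromethoxy member, 28.2 kcal/mol.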